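`C[Si](C)(C)C[C@H:4]1[CH2:2][CH2:9][C:6]1=O`

C9-C2 breaks, C4-C6 breaks, C9-C6 rises to a double bond and C2-C4 rises to a double bond: these four bonds are the whole of the change drawn in this step, `C[Si](C)(C)C[C@H:4]1[CH2:2][CH2:9][C:6]1=O>>C[Si](C)(C)C[CH:4]=[CH2:2].O=[C:6]=[CH2:9]`. The reactant, `C[Si](C)(C)C[C@H]1CCC1=O`, is a ketone built on a four-membered ring of carbon atoms, and that ring carries a single substituent. With its reacting atoms labelled, the same structure is `C[Si](C)(C)C[C@H:4]1[CH2:2][CH2:9][C:6]1=O`. Going round the ring, C6 is the carbonyl carbon, C4 and C9 are its two neighbours, and C2 links C4 and C9. Both C2 and C9 are methylene carbons. C4 bears one hydrogen and the substituent, and it is a stereocentre in the reactant. That substituent is a trimethylsilylmethyl group: a methylene carbon joined to C4 and to a silicon atom, which in turn carries three methyl groups. The silicon atom thus stands one carbon away from the ring, and the group's atoms bear no labels of their own, as none of its bonds is among those that change.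

The ring divides into two fragments of two ring carbons each, and two molecules result. C6 and C9 become ketene, `C=C=O`, labelled `O=[C:6]=[CH2:9]`; the carbonyl oxygen stays on C6, and C9 is the methylene end with its two hydrogens. C4 and C2 become the alkene allyltrimethylsilane, `C=CC[Si](C)(C)C`, labelled `C[Si](C)(C)C[CH:4]=[CH2:2]`, in which C2 is the terminal methylene and C4 the inner alkene carbon with its one hydrogen. In this alkene C4 has three neighbours and is a stereocentre no longer. The silicon atom, its three methyl groups and the methylene link all end up in the alkene, on C4.

This reaction's class has a card, which rests on 32 reactions of our own computing; each is, as drawn, a [2+2] cycloreversion of a cyclobutanone to a ketene and an alkene, and has a path that joins its two ends; all of them start from a 2-substituted cyclobutanone or a 3-substituted cyclobutanone. At ωB97M-V/def2-TZVP//B3LYP-D3(BJ)/def2-SVP in the gas phase, all energies are electronic; a barrier counts from the minimum at the reactant end of the path. The card's barriers have a median of 55.2 kcal/mol; eight of ten lie between 49.3 kcal/mol and 58.6 kcal/mol. As an estimate for a member left out, the median of the others has a mean absolute error of 3.6 kcal/mol; for 41% of the members it lies within two kcal/mol. For this reaction the estimate, the median of the other members, is 55.1 kcal/mol. The barrier from the calculation itself is 56.2 kcal/mol. Among the card's barriers this one lies inside the span that holds eight of ten. The estimate missed by 1.1 kcal/mol, too low; that is smaller than the card's mean error of 3.6 kcal/mol. At the saddle point, C9-C2 measures 2.46 Å to 2.65 Å in eight of ten of the card's reactions, 2.58 Å by the card's estimate and 2.46 Å in the calculation; C4-C6 measures 1.68 Å to 1.81 Å in eight of ten of the card's reactions, 1.73 Å by the card's estimate and 1.76 Å in the calculation. As judged by how far its bonds have changed, the saddle point is central.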